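`O=[C:2]=[CH:8]Cl.CC(C(C)C)=[C:4]=[O:1]`

Chlorine sits on C8 of chloroketene, `O=[C:2]=[CH:8]Cl`, the carbon joined to the carbonyl carbon C2. In the second ketene, `CC(C(C)C)=[C:4]=[O:1]`, the reacting carbon C4 carries the oxygen O1, and a methyl group and an isopropyl group stand on the carbon next to C4. The reaction as drawn is `O=[C:2]=[CH:8]Cl.CC(C(C)C)=[C:4]=[O:1]>>C/C(C(C)C)=[C:4]1\[C@H:8](Cl)[C:2](=O)[O:1]1`. As drawn, from left to right, this step is a [2+2] cycloaddition of two ketenes to a 4-alkylidene beta-lactone (the diketene type). The product side holds a single molecule, `C/C(C(C)C)=[C:4]1\[C@H:8](Cl)[C:2](=O)[O:1]1`, whose four-membered ring contains three carbon atoms and one oxygen atom. Two bonds are new. C8-C4 joins the two ketene units carbon to carbon, and C2-O1 joins the carbonyl carbon of the chloroketene unit to the oxygen of the other unit. Between the same atoms, the drawing shows two changes of a different kind: C8-C2 drops to a single bond, and C4-O1 drops to a single bond. O1 is a terminal oxygen on the reactant side and a ring member on the product side, with a single bond to each of C2 and C4. C8 is a stereocentre on the product side, drawn with one configuration, and it carries the chlorine there. C4 is a ring carbon on the product side, and its double bond to the carbon bearing the methyl and isopropyl groups is drawn with one defined geometry. The class is one in which two molecules become one; geometries, harmonic frequencies and energies are all computed at B3LYP-D3(BJ)/def2-SVP in the gas phase; a reaction energy here is the product side's energy less the reactant side's, taken between the separate, relaxed molecules of the two sides; free energies are for ideal gases at 298.15 K, each species at 1 atm. A correction of +16.8 kcal/mol leads from this step's reaction energy of -36.7 kcal/mol in electronic energy to -19.9 kcal/mol in free energy. +13.8 kcal/mol is the entropy term by itself: two freely moving molecules have become one, which trades translation and rotation for vibration; zero-point energy and thermal enthalpy make up the other +3.0 kcal/mol of the correction. Over all 22,021 computed steps in which two molecules become one, whatever their class, none larger than 28 non-hydrogen atoms, +18.1 kcal/mol is the median correction, and from +16.1 kcal/mol to +19.7 kcal/mol lie four in five; for a similar step of a class not counted here: add 18.1 kcal/mol to its electronic reaction energy; margin 2.0 kcal/mol. That count is mostly of cycloadditions, though, and a whole class of any kind can lie outside its margin, often at about 15 kcal/mol. The 134 steps counted for this class have their median correction at +17.4 kcal/mol, and four in five of the corrections lie between +16.9 kcal/mol and +18.1 kcal/mol; this step's own correction lies under that range. The class's rule gives a further step's reaction energy in free energy as its electronic reaction energy plus 17.4 kcal/mol, give or take 0.7 kcal/mol, as far as that range reaches from the median; such a margin covers the correction alone and says nothing of how accurate either reaction energy is. For this step the coarser estimate is -18.6 kcal/mol, the computed value -19.9 kcal/mol: 1.3 kcal/mol away, inside the coarser rule's margin of 2.0 kcal/mol. With the class known, -36.7 kcal/mol plus 17.4 kcal/mol comes to -19.3 kcal/mol, which leaves 0.6 kcal/mol to the computed -19.9 kcal/mol, inside the class's margin of 0.7 kcal/mol; of the two the class's rule lands nearer; a step beyond the end of the class's range that lies nearer the median can still lie inside the class's margin, which is that range's longer side.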